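Bonds to make in `O=C1CC[N+:3](=[CH2:1])[N-:2]1.CS(=O)(=O)[C:9](C)=[CH2:5]>>CS(=O)(=O)[C@@:9]1(C)[CH2:1][N:3]2CCC(=O)[N:2]2[CH2:5]1`: C1-C9 and N2-C5. No bond drawn there breaks outright; C1-N3 drops to a single bond, and C9-C5 drops to a single bond.

The left-hand molecule, `C=[N+]1CCC(=O)[N-]1`, is a five-membered ring holding two adjacent nitrogens, a carbonyl group and two ring methylene groups. Labelled, it is `O=C1CC[N+:3](=[CH2:1])[N-:2]1`: C1 is the exocyclic methylene end, double-bonded to N3, which has the formal positive charge, and N2 has the formal negative charge, sitting between N3 and the carbonyl carbon. The other molecule, `CS(=O)(=O)[C:9](C)=[CH2:5]`, has a methyl group and the methylsulfonyl group on C9, and C5 is its methylene end, double-bonded to C9. In the product, `CS(=O)(=O)[C@@:9]1(C)[CH2:1][N:3]2CCC(=O)[N:2]2[CH2:5]1`, C1 links N3 to C9 and C5 links N2 to C9, so a new ring closes through N2, N3, C1, C9 and C5, and the formal charges are gone. The old ring stays, and the two rings share the nitrogen-nitrogen bond.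

The step drawn here, read from left to right, is a 1,3-dipolar cycloaddition of an azomethine imine to an alkene.

The transition state on this path is the endo one, with methylsulfonyl as the reference group. Three things are open, and I'll ask each when the path reaches it: the place of the saddle point, its height, and how far the bond changes have come there.

Note to self: read every energy as electronic energy at B3LYP-D3(BJ)/def2-SVP in the gas phase unless the sentence names something else, and every barrier as measured from the complex of the two partners. Also, the charges are IAO charges and the bond orders are of Wiberg's kind, in the IAO basis.

Walk the path from the reactant end, keeping an eye on the pairs C1 with C9 and N2 with C5: once 1% of the stretch of the path in which the bonds change lies behind, the electronic energy at B3LYP-D3(BJ)/def2-SVP in the gas phase has come to 3.0 kcal/mol above the complex of the two partners; C1-C9 measures 2.84 Å (bond order 0.05), N2-C5 measures 2.51 Å (0.09).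

Next, the saddle point itself. Where does the transition state lie? The transition state lies at 50% of the stretch of the path in which the bonds change. How high is the saddle point? It carries a barrier of 10.9 kcal/mol in electronic energy above the complex of the two partners at B3LYP-D3(BJ)/def2-SVP in the gas phase. Beside it stands a barrier of 13.2 kcal/mol in electronic energy above the complex of the two partners at ωB97M-V/def2-TZVP//B3LYP-D3(BJ)/def2-SVP in the gas phase. How far have the bond changes come at the transition state? Judged by how far the bond changes have come at the transition state, 39% on average (under 40% early, over 60% late), the transition state is early; the per cent of the stretch says where it lies on the way, which is another measure. The path has a single stage.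

Then take C1-C9 and N2-C5 again: once 99% of the stretch of the path in which the bonds change lies behind, the electronic energy at B3LYP-D3(BJ)/def2-SVP in the gas phase has come to 18.3 kcal/mol below the complex of the two partners; C1-C9 measures 1.60 Å (bond order 0.93), N2-C5 measures 1.51 Å (0.94). At 99% of that stretch the path is not yet at its end: the energy there lies 12.9 kcal/mol above the minimum at the product end of the path. The step has a reaction energy in electronic energy between the minima at the two ends of the path at B3LYP-D3(BJ)/def2-SVP in the gas phase that comes to -31.2 kcal/mol.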